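In `CCOC(=O)/[CH:4]=[CH:5]\[CH2:8][N:3]=[N+:9]=[N-:7]` the ethyl ester group sits on the alkene carbon C4, and the azide group sits on the methylene carbon C8, which is bonded to the other alkene carbon, C5. The ester group and C8 stand cis across the double bond. N3 is the azide nitrogen bonded to C8, N9 is its central nitrogen and N7 is its terminal nitrogen. The product is `CCOC(=O)[C@@H:4]([CH:5]=[CH2:8])[N:7]=[N+:9]=[N-:3]`. The step drawn here, read from left to right, is a [3,3]-sigmatropic shift of an allylic azide (Winstein rearrangement). The new bond N7-C4 forms at the alkene carbon that bears the ester group, and N3-C8 breaks at the methylene carbon. C5-C4 drops to a single bond, and C8-C5 rises to a double bond. In the product C4 is a stereocentre carrying hydrogen, the ester group, the azide group and the vinyl group made up of C5 and C8, with C8 as a methylene end. The azide group is bonded through N7, and N3 is its terminal nitrogen. The transition state is s-cis: the oxygen of the carbonyl group on C4 stands on the same side of its bond to C4 as the double bond C5-C4. Every barrier is taken from the reactant at its lowest located minimum; no structure was relaxed in a solvent model: each such model acts on the gas-phase geometries as they are; barriers are told in electronic energy, at B3LYP-D3(BJ)/def2-SVP. In the gas phase this step's barrier is 26.7 kcal/mol; in a conductor-like polarizable continuum model of toluene it is 26.2 kcal/mol: a change of -0.5 kcal/mol. Looking at all 140 counted steps of this class, this change of medium moves the barrier by -0.9 kcal/mol in the median; -1.4 kcal/mol to -0.4 kcal/mol covers eight of ten steps; this step is one of the counted; it lies within that span. Should a further step of the class come up, take 0.9 kcal/mol off its barrier in the gas phase to estimate the one in the conductor-like model of toluene; the margin on that is 0.5 kcal/mol, the span's greatest distance from the median; the margin is on the shift alone, not on how true the continuum model is; with 0.5 kcal/mol of margin on 0.9 kcal/mol, eight cases of ten share the sign of the shift, while its size runs from -1.4 kcal/mol to -0.4 kcal/mol. For the step at hand, 26.7 kcal/mol less 0.9 kcal/mol gives 25.8 kcal/mol, while the conductor-like model of toluene gives 26.2 kcal/mol; the two lie 0.4 kcal/mol apart, inside the margin; with nothing taken off the gap would be 0.5 kcal/mol.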